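Which groups sit on the reacting atoms? The reaction as drawn is `C[Si](C)(C)C[SiH2:3][C:2](C)=[O:1]>>C[Si](C)(C)C[SiH2:3][O:1][C:2]C`. On the left, C2 carries a methyl group and a double bond to O1, and its third neighbour is Si3. Si3 carries two hydrogens and a methylene group, and that methylene group leads on to a second silicon bearing three methyl groups.

The step drawn here, read from left to right, is a 1,2-shift of silicon from carbon to oxygen in an acylsilane.

What is the reactant, then? It is `C[C:2](=[O:1])[SiH2:3]C[Si](C)(C)C`, a neutral open chain with no ring and no formal charge. Its carbonyl group stands between the methyl group and Si3: C2 is the carbonyl carbon, O1 is the carbonyl oxygen, and O1 has no other neighbour.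

Which bonds change between the labelled atoms? Si3-O1 forms and Si3-C2 breaks. C2-O1 drops to a single bond.

What stays as it is? The two hydrogens on Si3, the methylene group, the trimethylsilyl end and the methyl group on C2 are drawn alike on both sides, and no hydrogen changes its place. The second silicon stands one methylene group away from Si3 on both sides. The two species are isomers.

What is new in the product, `C[C:2][O:1][SiH2:3]C[Si](C)(C)C`? O1 now bridges C2 and Si3 through two single bonds. C2 bears only its methyl group and O1: a carbene carbon, with two bonds and no hydrogen. The four neighbours of Si3 are now the two hydrogens, the methylene carbon and O1.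

Gas phase, electronic energies, barriers from the reactant at its lowest located minimum; the geometries come from B3LYP-D3(BJ)/def2-SVP. At B3LYP-D3(BJ)/def2-SVP this step's barrier is 36.5 kcal/mol, at B3LYP-D3(BJ)/def2-TZVP 32.4 kcal/mol: a move by -4.1 kcal/mol. For that change the class's median is -3.6 kcal/mol over 43 steps computed alike; eight of ten lie between -3.9 kcal/mol and -3.2 kcal/mol; this step lies under the lower end of that span. A next step of this class computed alike: its barrier at B3LYP-D3(BJ)/def2-SVP plus the class's median, give or take 0.4 kcal/mol, is what to expect at B3LYP-D3(BJ)/def2-TZVP: it held in eight of ten or more of these steps. On this step itself 36.5 kcal/mol with the median added gives 32.9 kcal/mol, 0.5 kcal/mol from the 32.4 kcal/mol at B3LYP-D3(BJ)/def2-TZVP: outside that allowance; without the median added the miss is 4.1 kcal/mol; this step is one of the 43 steps counted.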